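In `C1COC(C/[C:3](=[O+:5]/[O-:6])[CH2:4]C2OCCO2)O1>>C1COC(C/[C:3]([O:5][OH:6])=[CH:4]\C2OCCO2)O1`, the central carbon C3 carries a terminal oxygen pair, O5 and O6, and two methylene groups, each of which bears a dioxolane ring. The step drawn here, read from left to right, is a 1,4-shift of a hydrogen from the syn alkyl group of a carbonyl oxide to its end oxygen. Each dioxolane is a five-membered ring with two oxygen atoms, and its link to the methylene group runs through the carbon between those oxygens. One of the two methylene carbons is labelled C4; it holds two hydrogens, one of which is H4, and it is bonded to C3. O5 is drawn with a positive formal charge and a double bond to C3, and O6 with a negative formal charge and a single bond to O5, so the reactant is neutral overall. The chain C4, C3, O5, O6 runs from the carbon that holds H4 to the oxygen that receives it. The new bond is H4-O6, and H4-C4 breaks in the same step. C4-C3 rises to a double bond, and C3-O5 drops to a single bond. The product `[OH:6][O:5]/[C:3](=[CH:4]/C1OCCO1)CC1OCCO1` carries no formal charge: O6 now bears the former H4 as the end of a hydroperoxide group on C3, and C4 now bears one hydrogen and its dioxolane ring. The two barriers told here count from the reactant at its lowest located minimum; in this class one molecule passes through the saddle point; all at B3LYP-D3(BJ)/def2-SVP in the gas phase, the geometries and harmonic frequencies too. The energy that vibrations keep at absolute zero, the zero-point energy, differs between starting point and saddle point: that difference is added to the electronic barrier. This step's barrier: 15.8 kcal/mol in electronic energy, 12.7 kcal/mol with zero-point energy; the correction is -3.1 kcal/mol. Four in five of 52 counted steps of the class show a correction from -3.1 kcal/mol to -2.4 kcal/mol, median -2.7 kcal/mol; this step's correction lies at the lower end of that range. With only the electronic barrier of a further step in hand: take off 2.7 kcal/mol, keep 0.4 kcal/mol as margin; at least four of five counted steps lay inside. Tried on this step: 15.8 kcal/mol with 2.7 kcal/mol taken off comes to 13.1 kcal/mol; the calculation gives 12.7 kcal/mol: 0.4 kcal/mol off, inside the margin.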